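`C[Si](C)(C)C[C@@H:3]1[C:4](C)=[C:5](C)[C:9]1=O`

C9-C3 is the bond that has to break, and no pair of separate atoms has to be joined: `C[Si](C)(C)C[C@@H:3]1[C:4](C)=[C:5](C)[C:9]1=O>>C[Si](C)(C)C/[CH:3]=[C:4](\C)[C:5](C)=[C:9]=O`.

The step drawn here, read from left to right, is an electrocyclic ring opening of a cyclobutenone to a vinylketene.

On the left stands a four-membered carbon ring of C3, C4, C5 and C9. C9 is the carbonyl carbon and carries the one oxygen of the molecule, with C5 and C3 as its ring neighbours. C4 and C5 are joined by the ring's double bond, and each of them carries a methyl group. C3 is the saturated ring carbon, bonded to C4 and C9. It bears one hydrogen and a trimethylsilylmethyl group, which is a methylene linking C3 to a silicon with three methyl groups. As drawn, C3 is a stereocentre.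

The one bond that breaks is C9-C3, the link between the carbonyl carbon and the saturated ring carbon, and with it the ring opens. No bond forms between atoms that were apart. The other three changes lie in the bonds that remain: C9-C5 rises to a double bond, C4-C3 rises to a double bond, and C5-C4 drops to a single bond. The silicon, its methyl groups and the methylene appear in none of these changes, and neither do the two methyl groups on C4 and C5.

What is new on the right is an open chain with two double bonds in new places. C9 now has double bonds to both oxygen and C5, which makes the ketene end. C3 has lost its stereocentre and bears its hydrogen and the trimethylsilylmethyl group on the new C4-C3 double bond, where that group stands cis to the methyl group on C4.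

Both barriers count from the reactant at its lowest located minimum, at B3LYP-D3(BJ)/def2-SVP, with geometries and harmonic frequencies of that level, as an ideal gas at 298.15 K and 1 atm; in this class one molecule passes through the saddle point.

A Gibbs free energy of activation adds to the electronic barrier the changes in zero-point energy, thermal enthalpy and, times minus the temperature, entropy.

In electronic energy 26.6 kcal/mol, in free energy 24.0 kcal/mol: this reaction's correction comes to -2.6 kcal/mol.

One molecule keeps its translation and nearly all its rotation: the entropy term alone comes to -1.0 kcal/mol.

Four in five of 606 counted reactions of the class show a correction from -2.4 kcal/mol to -1.3 kcal/mol, median -1.8 kcal/mol; here it lies under that range.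

What to try on a further reaction of the class: take off 1.8 kcal/mol, allow a margin of 0.6 kcal/mol; at least four cases in five stayed inside that.

Here: 24.8 kcal/mol with the median correction, 24.0 kcal/mol by the calculation: 0.8 kcal/mol apart, outside the margin.

How often such an estimate holds was counted on some computed cases of the class; for further cases it may hold less often.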